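In the step `CC(C)O[C@@H:2]([CH2:3][CH:5]=[CH2:4])[CH:1]=[CH2:9]>>CC(C)O/[CH:2]=[CH:1]/[CH2:9][CH2:4][CH:5]=[CH2:3]`, the ether oxygen of an isopropoxy group stands on C2, and one hydrogen on that carbon completes the stereocentre of the reactant as drawn. As drawn, from left to right, this step is a Cope rearrangement. Two carbon arms also sit on C2. One is a vinyl group, in which C1 is double-bonded to the terminal methylene C9. The other is an allyl group: the methylene C3 is attached to C5, and C5 is double-bonded to the terminal methylene C4. The reactant is an open-chain ether with two terminal alkenes, and its reacting atoms run C9, C1, C2, C3, C5, C4 from end to end. C1 and C5 each carry one hydrogen. Of these six carbons, C2 alone bears a heteroatom, and neither molecule contains a ring as drawn. One bond forms and one breaks. C4-C9 forms between the two terminal methylene carbons, and C3-C2 breaks, which detaches the allyl arm from the carbon bearing the oxygen. C5-C3 rises to a double bond, and so does C2-C1, while C4-C5 and C1-C9 each drop to a single bond. At the saddle point the reacting atoms form a ring of six atoms, a boat. New in the product is an ether oxygen on an alkene carbon: C2 now bears the isopropoxy group and one hydrogen, with its double bond to C1 drawn trans, and the stereocentre is gone. C3 is now the terminal methylene of a vinyl group on C4. On geometries from B3LYP-D3(BJ)/def2-SVP throughout: electronic energies in the gas phase, with barriers from the reactant at its lowest located minimum. Between M06-2X/def2-TZVP and ωB97M-V/def2-TZVP this step's barrier moves by +2.9 kcal/mol: from 44.2 kcal/mol to 47.1 kcal/mol. In its class, 506 steps computed alike, the same change comes to +2.2 kcal/mol in the median and to between +1.8 kcal/mol and +2.8 kcal/mol in eight of ten: this step lies over the upper end of that span. For a next step of this class computed alike: add the class's median to the barrier at M06-2X/def2-TZVP and allow for 0.6 kcal/mol: so near the sum came to the barrier at ωB97M-V/def2-TZVP in eight of ten or more of these steps. Held against this step: the sum, 46.4 kcal/mol, lies 0.7 kcal/mol from the barrier at ωB97M-V/def2-TZVP, 47.1 kcal/mol: outside the allowance.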